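In `CCC[C:3]#[C:6][CH2:5][O:9][CH:7]=[CH2:4]` a vinyl group and a propargylic methylene share one oxygen. O9 is bonded to the vinylic carbon C7 on one side and to the methylene C5 on the other. C7 carries a double bond to the terminal methylene C4. C5 is attached to the alkyne carbon C6, and the other alkyne carbon, C3, bears a propyl chain. Read along the chain, the atoms C4, C7, O9, C5, C6 and C3 lie in an unbroken sequence whose two ends are unsaturated carbons.

The product `CCC[C:3]([CH2:4][CH:7]=[O:9])=[C:6]=[CH2:5]` fixes what has to happen. C4-C3 forms, and O9-C5 breaks. C7-O9 rises to a double bond, giving an aldehyde, while C4-C7 drops to a single bond. C5-C6 rises to a double bond, and C6-C3, triple in the reactant, is drawn double in the product, so that C3, C6 and C5 make up an allene with C5 as its terminal methylene. The propyl chain stays on C3 throughout. At the transition state the reacting atoms form a ring of six atoms.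

The drawn structures say nothing on the height of the saddle point. How high is the barrier, and how does the number depend on the level at which the same geometries are evaluated?

A convention comes before any value: energies are given in electronic energy at ωB97M-V/def2-TZVP//B3LYP-D3(BJ)/def2-SVP in the gas phase, unless something else is named, and a barrier is counted from the reactant at its lowest located minimum. Under that convention the calculation finds a 33.1 kcal/mol barrier in electronic energy above the reactant at its lowest located minimum at ωB97M-V/def2-TZVP//B3LYP-D3(BJ)/def2-SVP in the gas phase.

This is one figure among five for the same stationary points: the barrier in electronic energy above the reactant at its lowest located minimum in the gas phase, always with the saddle point and the minima on both sides as optimised at B3LYP-D3(BJ)/def2-SVP, comes to 28.8 kcal/mol at B3LYP-D3(BJ)/def2-SVP, 26.2 kcal/mol at B3LYP-D3(BJ)/6-31G(d), 33.3 kcal/mol at M06-2X/6-31G(d), 32.8 kcal/mol at ωB97X-D/6-311+G(d,p) and 33.1 kcal/mol at ωB97M-V/def2-TZVP.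

Each of the other levels can also be referred to that of the geometry. Within the same functional, in electronic energy in the gas phase, the change from B3LYP-D3(BJ)/def2-SVP to B3LYP-D3(BJ)/6-31G(d)//B3LYP-D3(BJ)/def2-SVP lowers the barrier, counted from the reactant at its lowest located minimum, by 2.6 kcal/mol. For the second functional, in electronic energy in the gas phase, the change from B3LYP-D3(BJ)/def2-SVP to M06-2X/6-31G(d)//B3LYP-D3(BJ)/def2-SVP raises the barrier, counted from the reactant at its lowest located minimum, by 4.5 kcal/mol. For the third, in electronic energy in the gas phase, the change from B3LYP-D3(BJ)/def2-SVP to ωB97X-D/6-311+G(d,p)//B3LYP-D3(BJ)/def2-SVP raises the barrier, counted from the reactant at its lowest located minimum, by 3.9 kcal/mol.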